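Read the reactant `C/[C-:3]=[C:1](\N)[N@H+:6](N)[CH2:7]C` from its reacting atoms outward. C3 is drawn as a carbanion that bears a methyl group and is doubly bonded to C1. C1 carries an amino group and is bonded to N6. N6 is drawn as an ammonium centre with four partners: C1, a hydrogen, an amino group and the methylene carbon C7 of an ethyl group. The negative and the positive formal charge stand two bonds apart, with C1 between them.

What has to happen to reach `C/[C:3](=[C:1](\N)[NH:6]N)[CH2:7]C`? The ethyl group changes its place. C7-N6 breaks and C7-C3 forms, in the same step. In the product both formal charges are gone, C3 holds a methyl and an ethyl group, and N6 keeps its hydrogen and its amino group. The double bond between C3 and C1 is drawn on both sides of the arrow.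

Where do the geometries come from? The saddle point and the two minima beside it were optimised at B3LYP-D3(BJ)/def2-SVP in the gas phase, and each other level is a single point on those structures. As a convention for what comes next, unless something else is named, an energy here is an electronic energy at B3LYP-D3(BJ)/def2-SVP in the gas phase, and a barrier is counted from the minimum at the reactant end of the path.

How high is the climb for moving C7 from nitrogen to carbon, and what do the other levels make of this saddle point? In the calculation, with the saddle point and the minima on both sides kept as optimised at B3LYP-D3(BJ)/def2-SVP, the barrier in electronic energy above the minimum at the reactant end of the path in the gas phase comes to 42.3 kcal/mol at B3LYP-D3(BJ)/def2-SVP, 48.5 kcal/mol at M06-2X/def2-TZVP and 47.9 kcal/mol at ωB97M-V/def2-TZVP.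

What does the step release between its two end points? The geometry's own level has a -64.8 kcal/mol reaction energy in electronic energy between the minima at the two ends of the path at B3LYP-D3(BJ)/def2-SVP in the gas phase. The next level yields a -63.5 kcal/mol reaction energy in electronic energy between the minima at the two ends of the path at M06-2X/def2-TZVP//B3LYP-D3(BJ)/def2-SVP in the gas phase. The third level comes out with a -62.8 kcal/mol reaction energy in electronic energy between the minima at the two ends of the path at ωB97M-V/def2-TZVP//B3LYP-D3(BJ)/def2-SVP in the gas phase.

How does each single-point barrier stand against that of the geometry's own level? For the one, going from B3LYP-D3(BJ)/def2-SVP to M06-2X/def2-TZVP//B3LYP-D3(BJ)/def2-SVP, in electronic energy in the gas phase, raises the barrier, counted from the minimum at the reactant end of the path, by 6.3 kcal/mol. For the other, going from B3LYP-D3(BJ)/def2-SVP to ωB97M-V/def2-TZVP//B3LYP-D3(BJ)/def2-SVP, in electronic energy in the gas phase, raises the barrier, counted from the minimum at the reactant end of the path, by 5.6 kcal/mol.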